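`C/[N+:9]([CH2-:3])=[CH:7]/[C:6](C)=O.FC(F)(F)[CH:8]=[CH2:2]`

Both reactions start from the same molecule, `C/[N+:9]([CH2-:3])=[CH:7]/[C:6](C)=O`, in which C3 is a methylene carbon joined to N9, N9 also bears a methyl group and is joined to C7, and C7 carries an acetyl group. Both add this chain across the double bond between C8 and C2. In the same step, C7-C2 and C3-C8 form, and C2-C8 and C7-N9 each drop to a single bond. The product in either case is a five-membered ring holding one nitrogen atom. The acetyl group stays on C7, now bonded to N9 and C2, and the varied group stays on C8, now bonded to C2 and C3.

The one change lies in the second partner: `FC(F)(F)[CH:8]=[CH2:2]` has a trifluoromethyl group on C8, joined through carbon, and `C[Se][CH:8]=[CH2:2]` has a methylseleno group on the same atom, joined through selenium. C8 is thus itself an atom that gains a bond, through C3-C8, while C2, the other end of the double bond, carries the new bond C7-C2. What does exchanging one group for the other do to the barrier? How long is C3-C8, the bond made at the substituted atom, and how long is C7-C2, the bond made one atom away? What charge sits on C8? Where does each reaction end?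

For the energies involved, barriers are counted from the separated molecules; unless something else is named they are given in electronic energy, in the gas phase, at ωB97M-V/def2-TZVP//B3LYP-D3(BJ)/def2-SVP. In the calculation, from the trifluoromethyl member to the methylseleno member the barrier in electronic energy above the separated molecules at ωB97M-V/def2-TZVP//B3LYP-D3(BJ)/def2-SVP in the gas phase goes up by 3.6 kcal/mol, from 0.1 kcal/mol to 3.7 kcal/mol.

For the saddle points, the bond orders are of Wiberg's kind, in the IAO basis and the charges are IAO charges, at B3LYP-D3(BJ)/def2-SVP. As for the position on the path, the transition state is early in both members. The bond at the substituted atom comes up next: C3-C8 at the transition state of the methylseleno member, 2.28 Å, is shorter than that bond at the transition state of the trifluoromethyl member, 2.32 Å. On that same atom, the charge on C8 at the transition state of the methylseleno member, -0.30 e, is more negative than that at the transition state of the trifluoromethyl member, -0.24 e. For the remaining reacting atoms and the other new bond, the two members are about the same in the C7-C2 distance, the charge on C7, the charge on C3 and the charge on C2, all at the transition state.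

How do the two new bonds compare within each member? C7-C2 at the transition state of the trifluoromethyl member, 2.41 Å, is longer than C3-C8, 2.32 Å, and at the transition state of the trifluoromethyl member, C3-C8 and C7-C2 are about equally far along. In the selenium compound, C7-C2 at the transition state of the methylseleno member, 2.42 Å, is longer than C3-C8, 2.28 Å.

Where does each reaction end? The reaction energy in electronic energy between the separate, relaxed molecules of the two sides at ωB97M-V/def2-TZVP//B3LYP-D3(BJ)/def2-SVP in the gas phase for the methylseleno member, -56.3 kcal/mol, is higher than that for the trifluoromethyl member, -59.1 kcal/mol.

Returning to the barriers, the barrier in electronic energy above the separated molecules at B3LYP-D3(BJ)/def2-SVP in the gas phase for the methylseleno member, 0.3 kcal/mol, is higher than that for the trifluoromethyl member, -4.4 kcal/mol.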